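Start with what is drawn: `N/[CH:7]=[N:8]\[CH:5](N)[NH2:6]>>N[CH:7](/[N:8]=[CH:5]/N)[NH2:6]`. C5 carries a hydrogen and two amino groups, and one of those groups is N6. Its neighbour N8 is joined to C5 by a single bond and to C7 by a double bond, and C7 carries a hydrogen and one amino group. On the right of the arrow N6 stands on C7, which now carries two amino groups, and C5 keeps one. What has to change? N6-C7 forms and C5-N6 breaks, while C7-N8 drops to a single bond and C5-N8 rises to a double bond. An amino group has passed from one carbon to the other across N8.

What must be known before any barrier is trusted? The level behind it, to begin with. The saddle point and the minima on both sides were optimised at B3LYP-D3(BJ)/def2-SVP in gas phase, and at the saddle point N6, C7, N8 and C5 form a ring of four atoms. Every other level here is a single point on those geometries. So two questions stand open: how high is the barrier at each level, and how far apart do the numbers lie?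

Energies are given in electronic energy at B3LYP-D3(BJ)/def2-SVP in the gas phase, unless something else is named, and a barrier is counted from the minimum at the reactant end of the path. For the climb from `N/C=N\C(N)N`, the calculation gives a barrier of 60.7 kcal/mol in electronic energy above the minimum at the reactant end of the path at B3LYP-D3(BJ)/def2-SVP in the gas phase. And the two ends of the path? The step has a 6.4 kcal/mol reaction energy in electronic energy between the minima at the two ends of the path at B3LYP-D3(BJ)/def2-SVP in the gas phase.

A sceptic now asks for the next name along: what comes out there? On those same geometries the step shows a barrier of 60.5 kcal/mol in electronic energy above the minimum at the reactant end of the path at B3LYP/def2-SVP//B3LYP-D3(BJ)/def2-SVP in the gas phase. Its figure for the two ends is a 5.7 kcal/mol reaction energy in electronic energy between the minima at the two ends of the path at B3LYP/def2-SVP//B3LYP-D3(BJ)/def2-SVP in the gas phase. How large is the shift? In electronic energy in the gas phase, the change from B3LYP-D3(BJ)/def2-SVP to B3LYP/def2-SVP//B3LYP-D3(BJ)/def2-SVP moves the barrier, counted from the minimum at the reactant end of the path, by 0.2 kcal/mol, which counts as about the same.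

One such check settles nothing about the next, so the question is put again. Here the step shows a barrier of 60.5 kcal/mol in electronic energy above the minimum at the reactant end of the path at M06-2X/def2-TZVP//B3LYP-D3(BJ)/def2-SVP in the gas phase. For the ends of the path there is a 5.3 kcal/mol reaction energy in electronic energy between the minima at the two ends of the path at M06-2X/def2-TZVP//B3LYP-D3(BJ)/def2-SVP in the gas phase. And the shift? In electronic energy in the gas phase, the change from B3LYP-D3(BJ)/def2-SVP to M06-2X/def2-TZVP//B3LYP-D3(BJ)/def2-SVP moves the barrier, counted from the minimum at the reactant end of the path, by 0.1 kcal/mol, which counts as about the same.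

One name remains, and it has to answer the same questions. The computed climb is a barrier of 59.1 kcal/mol in electronic energy above the minimum at the reactant end of the path at ωB97M-V/def2-TZVP//B3LYP-D3(BJ)/def2-SVP in the gas phase. The ends of the path stand at a 5.3 kcal/mol reaction energy in electronic energy between the minima at the two ends of the path at ωB97M-V/def2-TZVP//B3LYP-D3(BJ)/def2-SVP in the gas phase. And the shift this last time? In electronic energy in the gas phase, the change from B3LYP-D3(BJ)/def2-SVP to ωB97M-V/def2-TZVP//B3LYP-D3(BJ)/def2-SVP lowers the barrier, counted from the minimum at the reactant end of the path, by 1.6 kcal/mol.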